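In `CC[C:9]#[N+:2][CH2-:8].C[N:1]=[CH2:4]>>CC[C:9]1=[N:2][CH2:8][N:1](C)[CH2:4]1`, an ethyl group stands on C9 of the left-hand reactant, and C8, at the other end of the chain through N2, is a methylene carbon with the formal negative charge; N2 carries the formal positive charge. In the right-hand reactant a methyl group stands on N1, and C4 is a bare methylene end. As drawn, from left to right, this step is a 1,3-dipolar cycloaddition of a nitrile ylide to an imine. Two bonds form: C9-C4 joins the ethyl-bearing carbon to the methylene end of the imine, and C8-N1 joins the methylene carbon of the ylide to the methyl-bearing nitrogen. C4-N1 drops to a single bond, and the carbon-nitrogen triple bond of the ylide becomes a double bond. The new five-membered ring of the product is neutral, with the ethyl group on C9, the methyl group on N1 and the one ring double bond between C9 and N2. Gas phase, electronic energies, barriers from the separated molecules; the geometries come from B3LYP-D3(BJ)/def2-SVP. This step's barrier is 2.6 kcal/mol at B3LYP-D3(BJ)/def2-SVP and 4.2 kcal/mol at B3LYP-D3(BJ)/def2-TZVP: it moves by +1.6 kcal/mol. Among the 30 steps of its class computed alike the median move is +1.7 kcal/mol; between +1.3 kcal/mol and +2.7 kcal/mol lie eight of ten: this step lies inside that span. Take the barrier at B3LYP-D3(BJ)/def2-SVP of a next step computed alike and add the median of its class; the barrier at B3LYP-D3(BJ)/def2-TZVP should lie within 1.0 kcal/mol of that: eight of ten or more of the counted steps lay inside. With nothing added this step's barrier at B3LYP-D3(BJ)/def2-SVP lies 1.6 kcal/mol from the one at B3LYP-D3(BJ)/def2-TZVP; the class's median brings it to 4.3 kcal/mol, which is 0.1 kcal/mol off: within the allowance. This step is one of the 30 steps counted.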